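`c1ccc([C:6]#[N+:9][N-:7][C:2](C2CCC2)=[CH2:8])cc1>>c1ccc([C:6]2=[N:9][N:7]=[C:2](C3CCC3)[CH2:8]2)cc1`

`c1ccc([C:6]#[N+:9][N-:7][C:2](c2cccnc2)=[CH2:8])cc1>>c1ccc([C:6]2=[N:9][N:7]=[C:2](c3cccnc3)[CH2:8]2)cc1`

As drawn, from left to right, either reaction is a 1,5-electrocyclisation of an N-vinyl nitrile imine.

The one change between the two structures is the group on C2: a cyclobutyl ring in the cyclobutyl member, and in the 3-pyridyl member a pyridine ring whose attachment carbon is separated from the ring nitrogen by one carbon. Everything else is drawn alike. Each molecule is an open chain of five reacting atoms, C6, N9, N7, C2 and C8, in that order. C6 carries a phenyl ring and is triple-bonded to N9, which bears the positive charge. N7 bears the negative charge and is singly bonded to C2, and C2 is double-bonded to C8, a methylene end.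

In both members one new bond forms, C6-C8, and it closes the chain into a ring. As drawn, no bond breaks outright. In the same step, C6-N9 drops to a double bond, C2-C8 drops to a single bond, and N7-C2 rises to a double bond. The group sits on C2, an atom that neither makes a new bond nor loses one, although its bonds to N7 and C8 change order. C2 stands next to C8, one end of the new bond.

Each product is a neutral five-membered ring of C6, N9, N7, C2 and C8, with the two nitrogens adjacent. C6 keeps its phenyl ring, C8 is a ring methylene between C6 and C2, and C2 keeps the group that differs.

Both kinds of energy rest on the geometries computed at B3LYP-D3(BJ)/def2-SVP, and the harmonic frequencies are computed there too; the two barriers have the same kind of zero: the reactant at its lowest located minimum; two barriers that lie 1.0 kcal/mol or less apart count as too close to call; the barriers are given at B3LYP-D3(BJ)/def2-SVP, in the gas phase, all of them; the zero-point-corrected energy is the electronic energy plus the zero-point energy of the harmonic vibrations.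

The cyclobutyl member comes to a barrier of 17.1 kcal/mol in electronic energy, the 3-pyridyl member to one of 16.0 kcal/mol; the gap is 1.1 kcal/mol, and the lower barrier is the 3-pyridyl member's.

The barriers in the zero-point-corrected energy are 16.5 kcal/mol for the cyclobutyl member and 15.4 kcal/mol for the 3-pyridyl member: the 3-pyridyl member has the lower barrier, by 1.1 kcal/mol.

The cyclobutyl member's barrier moves by -0.6 kcal/mol from electronic energy to the zero-point-corrected energy, the 3-pyridyl member's by -0.6 kcal/mol; the gap, the 3-pyridyl member's barrier less the cyclobutyl member's, stays at -1.1 kcal/mol: unchanged to the tenth.

Taking the counted pairs of the class together, 86 pairs of 59 reactions, a gap moves by 0.1 kcal/mol in the median where a barrier moves by 0.6 kcal/mol (sizes alone), and by 0.1 kcal/mol or less in eight pairs of ten; of the 41 pairs whose gap is called in electronic energy, the order in the zero-point-corrected energy is the same in 36, the reverse in none and too close to call in 5; the count takes in this pair too.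

Turning to a further pair of the class, take the gap in electronic energy as the estimate of the gap in the zero-point-corrected energy, usually to within 0.1 kcal/mol; the barriers themselves move at least twice as far: 0.6 kcal/mol in the median against 0.1 kcal/mol; these numbers are on the change of the kind of energy alone, not on how true the harmonic treatment is.

With 0.0 kcal/mol, the move of this pair's gap lies within the allowance of 0.1 kcal/mol; and the order stands: the lower barrier is the 3-pyridyl member's in electronic energy and in the zero-point-corrected energy.

How often such an estimate holds was counted on some computed cases of the class; for further cases it may hold less often.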